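In `CC(C)O[C:7](=[CH2:5])[CH2:2][N:1]=[N+:9]=[N-:6]>>CC(C)O[C:7]([CH2:5][N:6]=[N+:9]=[N-:1])=[CH2:2]`, the bond to make is N6-C5 and the bond to break is N1-C2. As drawn, from left to right, this step is a [3,3]-sigmatropic shift of an allylic azide (Winstein rearrangement). The molecules on the two sides of this step are the same, though atoms have changed places: the step is degenerate. Start with the left side, an allylic azide that is also an enol ether. C7 is the middle carbon of the three-carbon unit and carries an oxygen, and that oxygen carries an isopropyl group. C5 is an open methylene end, joined to C7 by the double bond. C2 is a methylene too, joined to C7 by a single bond and holding the azide through N1. The azide chain runs N1, N9, N6, with a formal plus charge on N9 and a formal minus charge on the outer nitrogen N6. On the right side, C2-C7 rises to a double bond and C7-C5 drops to a single bond, and C2 is now the open methylene end. C5 holds the azide through N6, and the formal minus charge stands on N1, the outer nitrogen of the chain. Every structure stays as optimised in the gas phase; a solvent model changes the energy alone; barriers are told in electronic energy, at B3LYP-D3(BJ)/def2-SVP; every barrier is taken from the reactant at its lowest located minimum. The barrier of this step is 28.4 kcal/mol in the gas phase, 27.4 kcal/mol in a conductor-like polarizable continuum model of toluene; the shift with the change of medium is -1.0 kcal/mol. Among the steps counted for the class, 140 in all, a median shift of -0.9 kcal/mol is found, and a span of -1.4 kcal/mol to -0.4 kcal/mol for eight of ten; this step, itself counted, lies within that span. Turning to a further step of this class, the class's rule gives that step's barrier in the conductor-like model of toluene as the one in the gas phase less 0.9 kcal/mol, in most cases within 0.5 kcal/mol, the span's greatest distance from the median; no error of a continuum model is in that margin, only the spread of the shift; with 0.5 kcal/mol of margin on 0.9 kcal/mol, eight cases of ten share the sign of the shift, while its size runs from -1.4 kcal/mol to -0.4 kcal/mol. Worked through for this step, 28.4 kcal/mol less 0.9 kcal/mol equals 27.5 kcal/mol, while the conductor-like model of toluene gives 27.4 kcal/mol, and that leaves 0.1 kcal/mol, inside the margin; without the 0.9 kcal/mol of the rule the gap is 1.0 kcal/mol.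

How often such an estimate holds was counted on some computed cases of the class; for further cases it may hold less often.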